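`C/[N:4]=[N+:8](\C)[N-:3]c1cccc(F)c1.FC(F)(F)[C:5]#[CH:2]`

Two bonds to make, N4-C5 and N3-C2, and none drawn as breaking, in `C/[N:4]=[N+:8](\C)[N-:3]c1cccc(F)c1.FC(F)(F)[C:5]#[CH:2]>>C[N:4]1[N:8](C)[N:3](c2cccc(F)c2)[CH:2]=[C:5]1C(F)(F)F`.

The step drawn here, read from left to right, is a 1,3-dipolar cycloaddition of an azimine to an alkyne.

The azimine is an open chain of three nitrogens, N4, N8 and N3. N4 carries a methyl group and is double-bonded to N8. N8 carries the second methyl group and the formal positive charge, and is singly bonded to N3. N3 carries the formal negative charge and an aryl group, a benzene ring with fluorine meta to the carbon attached to N3. The alkyne has a carbon-carbon triple bond, C5-C2. C5 bears the trifluoromethyl group and C2 a hydrogen. N4-C5 puts the methyl-bearing end of the nitrogen chain next to the carbon with the trifluoromethyl group, and N3-C2 puts the aryl-bearing end next to the carbon with the hydrogen. Closing both gives a five-membered ring in the product, running N4, N8, N3, C2, C5. In that ring N4-N8 drops to a single bond and C5-C2 is a double bond. Both formal charges are gone from the product as drawn, where each of the three nitrogens has three single bonds.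

Barriers are told in electronic energy, at B3LYP-D3(BJ)/def2-SVP; barriers are heights above the separated molecules; nothing was optimised in a solvent model: the gas-phase geometries are kept, and the energy in such a model is computed on them as they are. The barrier of this step is 9.2 kcal/mol in a conductor-like polarizable continuum model of acetonitrile, 8.4 kcal/mol in the SMD (solvation model based on density) continuum model of acetonitrile, a shift of -0.8 kcal/mol with the change of model. With 418 steps of this class counted, the same change of model shifts the barrier by -1.0 kcal/mol in the median, and by -1.5 kcal/mol to -0.5 kcal/mol in eight of ten; this step belongs to those counted and lies within that span. When a further step of the class is taken up, the barrier in the conductor-like model of acetonitrile less 1.0 kcal/mol serves as the estimate of the one in the SMD model of acetonitrile; the margin on that is 0.5 kcal/mol, the span's greatest distance from the median; the margin is on the shift alone, not on how true either model is. This step's barrier by the rule is 9.2 kcal/mol less 1.0 kcal/mol, which is 8.2 kcal/mol, beside 8.4 kcal/mol computed in the SMD model of acetonitrile, a distance of 0.2 kcal/mol, inside the margin; with nothing taken off the gap would be 0.8 kcal/mol.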